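`[Pd+:3]<-1<-2(<-[P:5](C)(CC[P:2]1(C)C)C)(<-[CH2:1]=[CH2:4]2)[c:6]1c(-n2nc(SC)c3c(=O)[nH]c(nc23)C)c(Cl)cc(Cl)c1`

Next to Pd3 sit P2 and P5 of a chelate ring, C1 and C4 of an ethene, and C6 of an aryl ring. That aryl ring bears a fused nitrogen heterocycle on a carbon bonded to C6, and chlorines on two other ring carbons. The step is `[Pd+:3]<-1<-2(<-[P:5](C)(CC[P:2]1(C)C)C)(<-[CH2:1]=[CH2:4]2)[c:6]1c(-n2nc(SC)c3c(=O)[nH]c(nc23)C)c(Cl)cc(Cl)c1>>[Pd+:3]<-1<-2([CH2:1][CH2:4][c:6]13c(-n1nc(c4c1nc([nH]c4=O)C)SC)c(cc(c3)Cl)Cl)<-[P:5](C)(C)CC[P:2]2(C)C`. What happens here is the shift of an aryl carbon from cationic palladium to a bound alkene. In the starting complex Pd3 bears bis(dimethylphosphino)ethane. OrbMol v2 (a neural network potential) gave both geometries and energies. In the drawing C6-C4 forms while Pd3-C4 breaks, C1-C4 drops from a double to a single bond, Pd3-C1 turns from a dative into a single bond and Pd3-C6 loosens. The system holds one positive charge overall, with no counterion. The alkene starts near the plane of the other ligands, so no turn from an upright form is in the barrier.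

The forecaster saw the drawing, the kind of step, the method and a note on the starting form, but no number. The forecaster reasoned that the methyl groups on the chelate added little steric push, while their strong donation left the metal fairly electron-rich and the alkene held less electrophilically than under a weaker ligand. P2 was judged to weaken the metal bond to C6, which helped migration, and P5 to leave the alkene only moderately held. The aryl ring was taken to stand roughly perpendicular to the coordination plane, letting its pi system lean toward C4, which made aryl migration easier than alkyl migration. It judged that the heterocycle crowded the start a little, that the hydrogen at the other ortho position left the approach open, and that the chlorines made the aryl a slightly poorer migrating group. It reasoned that trading a weak alkene donation and a carbon-metal bond for a strong carbon-carbon sigma bond and an alkyl-metal bond promised solid exothermicity, though less than for a fully saturated product. The saddle was pictured as early to middling, with the aryl carbon bridging and its metal bond stretched only slightly.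

Turning to the calculation, in the first minimum C6-C4 is 2.76 Å, at the saddle point 1.99 Å, in the second minimum 1.53 Å. The guess for C6-C4 at the saddle point, 2.00 Å, lay 0.01 Å too long. Pd3-C6 is 2.06 Å in the first minimum and 2.14 Å at the saddle. For Pd3-C6 at the saddle point the forecast was 2.10 Å, 0.04 Å too short. Pd3-C4 is 2.35 Å in the first minimum, 2.31 Å in the transition structure and 2.70 Å in the second minimum. Pd3-C1 is 2.10 Å in the transition structure and 2.06 Å in the second minimum. C1-C4 goes from 1.35 Å in the first minimum to 1.43 Å at the saddle point and to 1.53 Å in the second minimum. Pd3-P2 is 2.34 Å in the first minimum, 2.27 Å at the saddle point and 2.21 Å in the second minimum. Pd3-P5 is 2.25 Å in the first minimum, 2.31 Å in the transition state and 2.37 Å in the second minimum. The angle P2-Pd3-P5 runs from 85° through 86° at the saddle point to 88°. At the end C6 still fills a site on Pd3, and the drawing gives this looser hold as an arrow. OrbMol v2 approximates ωB97M-V/def2-TZVPD; a small network taught at this level on similar steps corrected its electronic energies. On Pd3, C6 lies opposite P2 at the start and C1 opposite P5 at the end, and no rearranged form was calculated. Counting starts at the first minimum, in gas-phase electronic energy. The step crosses a saddle point 14.6 kcal/mol above the start. The barrier rests on one starting conformer. The guess for the barrier, 17.0 kcal/mol, turned out 2.4 kcal/mol too high. The end lies 5.9 kcal/mol below the start, with a return barrier of 20.5 kcal/mol. The guess for the end minus the start, -16.0 kcal/mol, ended up 10.1 kcal/mol too low. Just this one step of the cycle was calculated.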